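`[CH:3]#[N+:8][S-:2].C[CH:6]=[O:5]`

The bonds to be made are C3-O5 and S2-C6, in the step `[CH:3]#[N+:8][S-:2].C[CH:6]=[O:5]>>C[C@@H:6]1[S:2][N:8]=[CH:3][O:5]1`. Two bonds form, and none is drawn as breaking outright. C3-N8, drawn triple on the left, is drawn double on the right, and O5-C6 drops to a single bond. The molecule `[CH:3]#[N+:8][S-:2]` carries a positive formal charge on N8 and a negative one on S2, while `C[CH:6]=[O:5]` brings its carbonyl group with O5 and C6. The ends of the three-atom chain C3, N8, S2 take up O5 and C6, so a ring closes. The product `C[C@H]1OC=NS1` is a ring of five atoms and carries no formal charges. As drawn, from left to right, this step is a 1,3-dipolar cycloaddition of a nitrile sulfide to a carbonyl group.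

How high is the barrier to this ring closure? Does that question have one answer, or several, once the kind of energy and the level of theory are named? Unless something else is named, an energy here is an electronic energy at ωB97M-V/def2-TZVP on geometries from B3LYP-D3(BJ)/def2-SVP in the gas phase, and a barrier is counted from the separated molecules. The saddle point of the step then stands at a barrier in electronic energy above the separated molecules at ωB97M-V/def2-TZVP//B3LYP-D3(BJ)/def2-SVP in the gas phase that comes to 6.2 kcal/mol.

The next kind of energy brings a barrier in electronic energy with zero-point energy above the separated molecules at ωB97M-V/def2-TZVP//B3LYP-D3(BJ)/def2-SVP in the gas phase that comes to 8.2 kcal/mol. As a shift, going from electronic energy to electronic energy with zero-point energy at B3LYP-D3(BJ)/def2-SVP in the gas phase raises the barrier, counted from the separated molecules, by 2.0 kcal/mol. Enthalpy comes after it, with a barrier in enthalpy above the separated molecules at ωB97M-V/def2-TZVP//B3LYP-D3(BJ)/def2-SVP in the gas phase that comes to 7.1 kcal/mol. For the same change of kind, going from electronic energy to enthalpy at B3LYP-D3(BJ)/def2-SVP in the gas phase moves the barrier, counted from the separated molecules, by 0.9 kcal/mol, which counts as about the same. The step in free energy shows a barrier in free energy (harmonic, 1 atm) above the separated molecules at ωB97M-V/def2-TZVP//B3LYP-D3(BJ)/def2-SVP in the gas phase that comes to 18.9 kcal/mol. Expressed as a shift, going from electronic energy to free energy (harmonic, 1 atm) at B3LYP-D3(BJ)/def2-SVP in the gas phase raises the barrier, counted from the separated molecules, by 12.7 kcal/mol. What do the low modes do to this number? A second treatment of them leads to a barrier in free energy (low modes after Grimme, 1 atm) above the separated molecules at ωB97M-V/def2-TZVP//B3LYP-D3(BJ)/def2-SVP in the gas phase that comes to 19.0 kcal/mol. Alongside it stands the shift: going from electronic energy to free energy (low modes after Grimme, 1 atm) at B3LYP-D3(BJ)/def2-SVP in the gas phase raises the barrier, counted from the separated molecules, by 12.8 kcal/mol.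

The standard state names the concentration or pressure at which each species is taken to be present when a free energy is quoted; for dissolved molecules that reference is a concentration, for gases a pressure. On the concentration scale the step has a barrier in free energy (harmonic, 1 M) above the separated molecules at ωB97M-V/def2-TZVP//B3LYP-D3(BJ)/def2-SVP in the gas phase that comes to 17.0 kcal/mol. The matching shift is plain: going from electronic energy to free energy (harmonic, 1 M) at B3LYP-D3(BJ)/def2-SVP in the gas phase raises the barrier, counted from the separated molecules, by 10.8 kcal/mol. The second treatment of the low modes, on that same scale, leads to a barrier in free energy (low modes after Grimme, 1 M) above the separated molecules at ωB97M-V/def2-TZVP//B3LYP-D3(BJ)/def2-SVP in the gas phase that comes to 17.1 kcal/mol. Once again as a shift, going from electronic energy to free energy (low modes after Grimme, 1 M) at B3LYP-D3(BJ)/def2-SVP in the gas phase raises the barrier, counted from the separated molecules, by 10.9 kcal/mol.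

What remains is the level of theory, with the geometries held fixed. The barrier in electronic energy above the separated molecules in the gas phase, always with the saddle point and the minima on both sides as optimised at B3LYP-D3(BJ)/def2-SVP, comes to 3.8 kcal/mol at B3LYP-D3(BJ)/def2-SVP, 3.5 kcal/mol at B3LYP-D3(BJ)/6-31G(d), 7.0 kcal/mol at M06-2X/6-311+G(d,p), 6.0 kcal/mol at M06-2X/6-31G(d) and 6.2 kcal/mol at ωB97M-V/def2-TZVP. Each of the others can be set against the level of the geometries. Within the functional of the geometries, going from B3LYP-D3(BJ)/def2-SVP to B3LYP-D3(BJ)/6-31G(d)//B3LYP-D3(BJ)/def2-SVP, in electronic energy in the gas phase, moves the barrier, counted from the separated molecules, by 0.3 kcal/mol, which counts as about the same. Within the second functional, going from B3LYP-D3(BJ)/def2-SVP to M06-2X/6-31G(d)//B3LYP-D3(BJ)/def2-SVP, in electronic energy in the gas phase, raises the barrier, counted from the separated molecules, by 2.2 kcal/mol. With the extended functions on that same functional, going from B3LYP-D3(BJ)/def2-SVP to M06-2X/6-311+G(d,p)//B3LYP-D3(BJ)/def2-SVP, in electronic energy in the gas phase, raises the barrier, counted from the separated molecules, by 3.2 kcal/mol.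

The ring closure ends in the product. The step has a -36.6 kcal/mol reaction energy in electronic energy between the minima at the two ends of the path at ωB97M-V/def2-TZVP//B3LYP-D3(BJ)/def2-SVP in the gas phase. It also shows a -28.9 kcal/mol reaction energy in electronic energy between the minima at the two ends of the path at B3LYP-D3(BJ)/def2-SVP in the gas phase.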